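How high is the barrier of this step, given that one saddle point can be quoted as several different numbers?

Start with the drawing: `COC(=O)[CH:1]=[N+:2]=[N-:4].CCC[C:5]#[C:6]C>>CCC[C:5]1=[C:6](C)[C@H:1](C(=O)OC)[N:2]=[N:4]1`. C1 carries a hydrogen and the ester group and is bonded to N2, which is bonded to the end nitrogen N4. N2 bears the positive formal charge and N4 the negative one. On the other molecule, C5 carries the propyl group and C6 the methyl group. The new bonds C1-C6 and N4-C5 close a ring of five atoms in the product, C5-C6 drops from a triple to a double bond, and C1-N2 drops to a single bond.

The step drawn here, read from left to right, is a 1,3-dipolar cycloaddition of a diazo compound to an alkyne.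

The forecaster reasoned that the ester group on C1 would lower the frontier orbitals of the diazo compound, which would help the interaction with the alkyne. The forecaster judged that an alkyne with two plain alkyl groups would still be an unreactive partner, and it expected a barrier above that of a terminal or electron-poor alkyne. For the reaction energy, the forecaster reasoned that the step would trade two pi bonds for two sigma bonds, and it expected a clearly negative value.

To put numbers on all this, unless the sentence names something else, read every energy as electronic energy at ωB97M-V/def2-TZVP on geometries from B3LYP-D3(BJ)/def2-SVP in the gas phase and every barrier as measured from the separated molecules. The calculation places the saddle point at a 21.1 kcal/mol barrier at ωB97M-V/def2-TZVP//B3LYP-D3(BJ)/def2-SVP in the gas phase, in electronic energy, above the separated molecules. The blind forecast of 21.0 kcal/mol for the barrier in electronic energy above the separated molecules at ωB97M-V/def2-TZVP//B3LYP-D3(BJ)/def2-SVP in the gas phase was 0.1 kcal/mol too low, which counts as a hit.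

Now the kind of energy. Adding zero-point energy gives a 22.2 kcal/mol barrier at ωB97M-V/def2-TZVP//B3LYP-D3(BJ)/def2-SVP in the gas phase, in electronic energy with zero-point energy, above the separated molecules. Enthalpy comes next, with a 21.7 kcal/mol barrier at ωB97M-V/def2-TZVP//B3LYP-D3(BJ)/def2-SVP in the gas phase, in enthalpy, above the separated molecules. Free energy brings a 36.0 kcal/mol barrier at ωB97M-V/def2-TZVP//B3LYP-D3(BJ)/def2-SVP in the gas phase, in free energy (harmonic, 1 atm), above the separated molecules.

The treatment of low modes after Grimme gives each vibration an entropy between that of a harmonic oscillator and that of a free rotor, closer to the rotor the softer the vibration, while zero-point energy and enthalpy stay harmonic. That treatment yields a 36.5 kcal/mol barrier at ωB97M-V/def2-TZVP//B3LYP-D3(BJ)/def2-SVP in the gas phase, in free energy (low modes after Grimme, 1 atm), above the separated molecules. A change of standard state brings a 34.1 kcal/mol barrier at ωB97M-V/def2-TZVP//B3LYP-D3(BJ)/def2-SVP in the gas phase, in free energy (harmonic, 1 M), above the separated molecules. Combined with the low-mode treatment, it brings a 34.6 kcal/mol barrier at ωB97M-V/def2-TZVP//B3LYP-D3(BJ)/def2-SVP in the gas phase, in free energy (low modes after Grimme, 1 M), above the separated molecules.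

Next, hold the geometries still and change the method. Keeping the structures of the saddle point and of the minima on both sides as B3LYP-D3(BJ)/def2-SVP gave them, the barrier in electronic energy above the separated molecules in the gas phase is 16.2 kcal/mol at B3LYP-D3(BJ)/def2-SVP, 14.7 kcal/mol at B3LYP-D3(BJ)/6-31G(d), 19.2 kcal/mol at M06-2X/6-31G(d), 24.0 kcal/mol at ωB97X-D/def2-TZVP and 21.1 kcal/mol at ωB97M-V/def2-TZVP. Each of these can also be read as a step away from the method that made the geometries. In electronic energy in the gas phase, the change from B3LYP-D3(BJ)/def2-SVP to B3LYP-D3(BJ)/6-31G(d)//B3LYP-D3(BJ)/def2-SVP lowers the barrier, counted from the separated molecules, by 1.5 kcal/mol. Likewise, in electronic energy in the gas phase, the change from B3LYP-D3(BJ)/def2-SVP to M06-2X/6-31G(d)//B3LYP-D3(BJ)/def2-SVP raises the barrier, counted from the separated molecules, by 3.0 kcal/mol. The third case runs the same way: in electronic energy in the gas phase, the change from B3LYP-D3(BJ)/def2-SVP to ωB97X-D/def2-TZVP//B3LYP-D3(BJ)/def2-SVP raises the barrier, counted from the separated molecules, by 7.8 kcal/mol.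

Solvent comes last. At B3LYP-D3(BJ)/def2-SVP, in electronic energy, a conductor-like polarizable continuum model of acetonitrile in place of the gas phase raises the barrier, counted from the separated molecules, by 2.4 kcal/mol, and at B3LYP-D3(BJ)/def2-SVP, in electronic energy, the SMD (solvation model based on density) continuum model of acetonitrile in place of the gas phase raises the barrier, counted from the separated molecules, by 2.2 kcal/mol. Then toluene: at B3LYP-D3(BJ)/def2-SVP, in electronic energy, a conductor-like polarizable continuum model of toluene in place of the gas phase raises the barrier, counted from the separated molecules, by 1.4 kcal/mol, and at B3LYP-D3(BJ)/def2-SVP, in electronic energy, the SMD (solvation model based on density) continuum model of toluene in place of the gas phase raises the barrier, counted from the separated molecules, by 1.5 kcal/mol.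

Where does the step lead? The path ends at a reaction energy of -42.6 kcal/mol at ωB97M-V/def2-TZVP//B3LYP-D3(BJ)/def2-SVP in the gas phase, in electronic energy, between the minima at the two ends of the path. The method of the geometries gives a reaction energy of -37.4 kcal/mol at B3LYP-D3(BJ)/def2-SVP in the gas phase, in electronic energy, between the minima at the two ends of the path. The separated sides show a reaction energy of -48.8 kcal/mol at ωB97M-V/def2-TZVP//B3LYP-D3(BJ)/def2-SVP in the gas phase, in electronic energy, between the separate, relaxed molecules of the two sides. The blind forecast of -36.0 kcal/mol for the reaction energy in electronic energy between the separate, relaxed molecules of the two sides at ωB97M-V/def2-TZVP//B3LYP-D3(BJ)/def2-SVP in the gas phase was 12.8 kcal/mol too high.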